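A: The forecaster's first thought on seeing `Brc1ccc([C:3]([S:8][CH2:4][CH:6]=[CH2:7])=[CH2:2])cc1` was that the allyl group would migrate from sulfur to carbon through a cyclic arrangement of the reacting atoms. The product is `Brc1ccc([C:3](=[S:8])[CH2:2][CH2:7][CH:6]=[CH2:4])cc1`.

B: Read the bonds off the drawing for me.

A: C2-C7 forms. S8-C4 breaks. C3-S8 rises to a double bond, and so does C4-C6. C2-C3 drops to a single bond, C6-C7 likewise. The aryl ring with its bromine sits on C3 on both sides of the arrow.

B: What did the forecaster make of that aryl group?

A: The forecaster reasoned that the ring would stabilise both ends of the path about evenly. It expected some stabilisation of the delocalised transition state as well, and it expected the barrier to come down somewhat against the parent sulfide. The bromine was thought to be too remote to matter.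

B: And sulfur itself?

A: The forecaster argued that sulfur, being big and polarisable, should make soft bonds that stretch easily. It also reasoned that the carbon-sulfur double bond of the product would be weak, so that the reaction should release only a small amount of energy. From that the forecaster concluded that the transition state would be central. The same reasoning led it to expect a barrier under that of an oxygen analogue.

B: Distances?

A: For the carbon-carbon contact the forecaster expected a usual pericyclic separation. For the sulfur-carbon bond it reasoned that a single bond already long in the reactant should be stretched further at the transition state.

B: Then to the calculation. What is the shape of the saddle point?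

A: The reacting atoms form a ring of six atoms, a chair, and the path runs in one stage.

B: Start with the carbon-carbon contact.

A: The optimised saddle point has C2-C7 at 2.10 Å at the transition state. On that distance, the forecast of 2.25 Å for C2-C7 is 0.15 Å longer than the calculated value and counts as a hit. The finished bond is found with C2-C7 at 1.55 Å at the product end of the path.

B: And the bond to sulfur?

A: It starts with S8-C4 at 1.85 Å at the reactant end of the path. At the top of the path the structure shows S8-C4 at 2.27 Å at the transition state. The forecast of 2.40 Å for S8-C4 is 0.13 Å longer than the calculated value and counts as a hit.

B: Lengths of unlike bonds are awkward to set side by side. Are there bond orders?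

A: Yes, and one note on what they mean: the charges are IAO charges and the bond orders are of Wiberg's kind, in the IAO basis, at B3LYP-D3(BJ)/def2-SVP. The saddle point carries a C2-C7 bond order of 0.45 at the transition state and an S8-C4 bond order of 0.51.

B: What of the four bonds that only change order?

A: On the sulfur side the analysis assigns a C3-S8 bond order of 1.32 and a C2-C3 bond order of 1.43. In the allyl part there are a C4-C6 bond order of 1.42 and a C6-C7 bond order of 1.44.

B: How far along is each of the two main bonds?

A: C2-C7 stands at 46% of its change in bond order, and S8-C4 stands at 47% of its change in bond order. As for the pair, at the transition state, S8-C4 and C2-C7 are about equally far along.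

B: Where does that place the saddle point on the path?

A: The blind forecast that the transition state would be central holds: the saddle point is central.

B: Does sulfur's charge change on the way up?

A: The analysis puts 0.12 e on S8 at the reactant end of the path and -0.03 e on S8 at the transition state.

B: Now energies. State the convention once.

A: Here it is: barriers are counted from the minimum at the reactant end of the path; unless something else is named they are given in electronic energy with zero-point energy, in the gas phase, at B3LYP-D3(BJ)/def2-TZVP//B3LYP-D3(BJ)/def2-SVP. Between the two ends the calculation finds a -1.2 kcal/mol reaction energy in electronic energy with zero-point energy between the minima at the two ends of the path at B3LYP-D3(BJ)/def2-TZVP//B3LYP-D3(BJ)/def2-SVP in the gas phase.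

B: How high is the climb?

A: The chair saddle point comes with a barrier in electronic energy with zero-point energy above the minimum at the reactant end of the path at B3LYP-D3(BJ)/def2-TZVP//B3LYP-D3(BJ)/def2-SVP in the gas phase that comes to 20.8 kcal/mol. Against that number, the blind forecast of 25.0 kcal/mol for the barrier in electronic energy with zero-point energy above the minimum at the reactant end of the path at B3LYP-D3(BJ)/def2-TZVP//B3LYP-D3(BJ)/def2-SVP in the gas phase lies 4.2 kcal/mol over the calculated value.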